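On the azide `CS(=O)(=O)[N:6]=[N+:7]=[N-:1]`, a methanesulfonyl group sits on N6, bound through its sulfur atom. N6 is one end of the nitrogen chain N6, N7, N1; N7 is the central atom, and N1 at the other end carries no substituent. On the alkyne `[CH:3]#[C:5]c1ccc(F)cc1`, C5 bears a benzene ring with a fluorine atom para to the triple bond, and C3, the terminal carbon, bears a single hydrogen atom. Each molecule thus offers one substituted reacting atom, N6 and C5, and one unsubstituted reacting atom, N1 and C3.

The reaction as drawn is `CS(=O)(=O)[N:6]=[N+:7]=[N-:1].Fc1ccc([C:5]#[CH:3])cc1>>CS(=O)(=O)[n:6]1[n:7][n:1][cH:3][c:5]1-c1ccc(F)cc1`. Two bonds form, N6-C5 and N1-C3. The methanesulfonyl group stays on N6 and the fluorinated benzene ring stays on C5, and in the drawn product these two atoms are bonded to each other. The product as drawn holds a five-membered ring of three nitrogen atoms and two carbon atoms. As drawn, from left to right, this step is a 1,3-dipolar cycloaddition of an azide to an alkyne.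

The drawing leaves two matters open: the place of the transition state on the way, and the sequence in which the new bonds change. Energies and bond orders need a convention before they can be read. Here, unless something else is named, an energy here is an electronic energy at B3LYP-D3(BJ)/def2-SVP in the gas phase, and a barrier is counted from the complex of the two partners. Further, the charges are IAO charges and the bond orders are of Wiberg's kind, in the IAO basis.

Attention goes to N1-C3 and N6-C5, the two bonds in the making: at 26% of the stretch of the path in which the bonds change the electronic energy at B3LYP-D3(BJ)/def2-SVP in the gas phase is 21.0 kcal/mol above the complex of the two partners, with N6-C5 at 2.35 Å (bond order 0.18), N1-C3 at 2.08 Å (0.33). Where does the transition state lie? The transition state lies at 29% of the stretch of the path in which the bonds change. How high does it stand? The path has a barrier in electronic energy above the complex of the two partners at B3LYP-D3(BJ)/def2-SVP in the gas phase that comes to 21.1 kcal/mol. Beside it stands a barrier in electronic energy above the complex of the two partners at ωB97M-V/def2-TZVP//B3LYP-D3(BJ)/def2-SVP in the gas phase that comes to 26.2 kcal/mol. How far have the forming bonds come by then? The two forming bonds have made 23% of their change in bond order at the transition state, on average: by that measure (under 40% early, over 60% late) it is early; where it lies on the way, in per cent of the stretch, is another measure.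

Do N6-C5 and N1-C3 change in the same measure, or one after the other? Along the path N6-C5 lags behind N1-C3. In terms of the stretch, N1-C3 is half changed at 45% of the stretch of the path in which the bonds change, while N6-C5 is half changed at 65% of that stretch. The path runs in one stage.

For N6-C5 and N1-C3 once more, at 98% of the stretch of the path in which the bonds change the electronic energy at B3LYP-D3(BJ)/def2-SVP in the gas phase is 35.0 kcal/mol below the complex of the two partners, with N6-C5 at 1.52 Å (bond order 1.09), N1-C3 at 1.38 Å (1.29). At 98% of that stretch the path is not yet at its end: the energy there lies 19.9 kcal/mol above the minimum at the product end of the path. For the whole path, the calculation gives a reaction energy in electronic energy between the minima at the two ends of the path at B3LYP-D3(BJ)/def2-SVP in the gas phase that comes to -54.9 kcal/mol.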